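What sits at the reacting atoms? In `N#C[C:7]([CH:9]=[CH2:8])=[CH2:2]` the diene ends C2 and C8 are methylene carbons, the cyano group stands on the inner carbon C7 next to C2, and the other inner carbon, C9, carries one hydrogen. In `C[C:4](C1CC1)=[S:5]` the thiocarbonyl carbon C4 bears a methyl group and a cyclopropyl group, and S5 is bonded to C4 alone.

What does the step join? The reaction as drawn is `N#C[C:7]([CH:9]=[CH2:8])=[CH2:2].C[C:4](C1CC1)=[S:5]>>C[C@@:4]1(C2CC2)[CH2:2][C:7](C#N)=[CH:9][CH2:8][S:5]1`.

The step drawn here, read from left to right, is a hetero-Diels-Alder reaction of a diene with a thiocarbonyl compound.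

Which bonds change? Two bonds form: C2-C4 and C8-S5. C4-S5 drops to a single bond, as do C2-C7 and C9-C8, and C7-C9 rises to a double bond.

What is new in the product? `C[C@@:4]1(C2CC2)[CH2:2][C:7](C#N)=[CH:9][CH2:8][S:5]1` holds a new six-membered ring with sulfur as its one heteroatom. C4 now bears S5, C2, the methyl group and the cyclopropyl group, and the cyano group stands on a ring double bond.

Counted from the separated molecules: electronic energies, gas phase, geometries from B3LYP-D3(BJ)/def2-SVP throughout.

Between B3LYP-D3(BJ)/def2-SVP and ωB97M-V/def2-TZVP this step's barrier moves by +6.8 kcal/mol: from 8.0 kcal/mol to 14.8 kcal/mol.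

Computed alike, 148 steps of its class show a median move of +6.1 kcal/mol; eight of ten are found in the span from +3.9 kcal/mol to +7.2 kcal/mol: this step lies inside that span.

The ωB97M-V/def2-TZVP barrier of a next step computed alike is estimated from its B3LYP-D3(BJ)/def2-SVP barrier by adding the class's median, and 2.2 kcal/mol is the allowance: among the steps counted the allowance covered eight of ten or more.

The bare distance between this step's two barriers is 6.8 kcal/mol; the sum comes to 14.1 kcal/mol with the median, 0.7 kcal/mol away: within the allowance.

This step is itself among the 148 steps counted.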